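Notes to self on `C[C:1](C)=[CH:6][NH2:3].N[C:4]#[CH:5]>>[H]/[N:3]=[CH:6]/[C:1](C)(C)[C:4](N)=[CH2:5]`. Start with what sits where. In `C[C:1](C)=[CH:6][NH2:3]` the carbon C1 carries two methyl groups and is double-bonded to C6, which bears one hydrogen and the amino nitrogen N3; H3 is one of the hydrogens on N3. In `[CH:5]#[C:4]N` the carbon C4 carries an amino group and is triple-bonded to C5, the terminal carbon with its own hydrogen. The product `[H]/[N:3]=[CH:6]/[C:1](C)(C)[C:4](=[CH2:5])N` has C1 as a carbon with four carbon neighbours: the two methyl groups, C6 and C4.

Reading the bond changes off the drawings: C1-C4 forms and H3-C5 forms, while N3-H3 breaks. N3-C6 rises to a double bond, C1-C6 drops to a single bond, and the triple bond between C4 and C5 ends up as a double bond. The reacting atoms H3, N3, C6, C1, C4 and C5 form a ring of six atoms at the transition state.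

What would one expect from the structures alone? The forecaster reasoned that C1 would be the nucleophilic carbon of the first partner and that C4 would be the electrophilic end of the alkyne. It reasoned that C5 would pick up negative character only once C1 attacks, so the carbon-carbon bond should advance before the hydrogen is handed over. The forecaster pictured a single transition state but expected a carbon-carbon stage and then a hydrogen-transfer stage. On the height of the barrier, the forecaster argued that making a fully substituted C1 next to an amino-bearing carbon should cost energy, and that the two partners would offer each other no good electronic pairing. The forecaster thought that the driving force from the new imine and the lost triple bond would keep the transition state near the middle of the path.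

Now the path itself. Conventions for these notes: what follows is electronic energy at B3LYP-D3(BJ)/def2-SVP in the gas phase wherever nothing else is named, with each barrier counted from the complex of the two partners. Also, bond orders are Wiberg bond orders in the IAO basis and charges are IAO charges.

At the reactant end, the things to look at are the two contacts that will become bonds and the N-H bond. In the calculation, 2% into the stretch of the path in which the bonds change, the electronic energy at B3LYP-D3(BJ)/def2-SVP in the gas phase stands at 15.0 kcal/mol above the complex of the two partners; H3-C5 is 1.95 Å long (bond order 0.06), C1-C4 is 2.74 Å long (0.04), N3-H3 is 1.03 Å long (0.84).

How high is the top? The path's own maximum corresponds to a barrier of 28.6 kcal/mol in electronic energy above the complex of the two partners at B3LYP-D3(BJ)/def2-SVP in the gas phase. A single-point recheck on the same geometry yields a barrier of 35.6 kcal/mol in electronic energy above the complex of the two partners at ωB97M-V/def2-TZVP//B3LYP-D3(BJ)/def2-SVP in the gas phase. For the height, the blind forecast of 30.0 kcal/mol for the barrier in electronic energy above the complex of the two partners at B3LYP-D3(BJ)/def2-SVP in the gas phase lies 1.4 kcal/mol over the calculated value and counts as a hit.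

Where along the path does that top sit? The transition state lies at 36% of the stretch of the path in which the bonds change. The blind forecast that the transition state would be central does not hold: judged by how far the bond changes have come, the transition state is early.

Past the top, look again at the same three bonds, and especially at where H3 now is. The computed path shows that 77% into the stretch of the path in which the bonds change, the electronic energy at B3LYP-D3(BJ)/def2-SVP in the gas phase stands at 0.4 kcal/mol below the complex of the two partners; H3-C5 is 1.10 Å long (bond order 0.89), C1-C4 is 1.98 Å long (0.72), N3-H3 is 1.90 Å long (0.06).

Do the bonds change in one go or in separate phases? Regarding the shape of the path, the blind forecast that the path would run in two stages does not hold: along the path the bonds change in one stage. As to the sequence of the two new bonds, the forecast that C1-C4 would change before H3-C5 along the path has the numbers leaning against it: they put H3-C5 ahead, though not by enough on every measure for a firm call.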